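`[c:5]1(C(OC)=O)[c:2](-[c:4]2[cH:9][nH]c3c2cc(Cl)cc3)[c:11]([cH:10]n1C)-[c:12]1[cH:8][nH]c2[c:7]1[cH:1]c(cc2)Cl`

How high is the barrier to turning one ring against the other about C11-C12 in this molecule?

`[c:5]1(C(OC)=O)[c:2](-[c:4]2[cH:9][nH]c3c2cc(Cl)cc3)[c:11]([cH:10]n1C)-[c:12]1[cH:8][nH]c2[c:7]1[cH:1]c(cc2)Cl`

The central ring is a five-membered pyrrole whose nitrogen, bonded to C5 and C10, carries a methyl group. C5 carries a methyl ester, C2 carries one indole unit through C4, and C11 carries the second through C12. Each indole has a chlorine on its benzo ring and a free nitrogen-hydrogen group. The outset and the finish carry the same drawing, with every bond intact.

OrbMol v2 (a neural network potential) gave both energies and geometries.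

A full answer takes the drawing first, then a forecast made from it alone, then the calculated path.

The step is a biaryl-type turn through the plane.

Of the four atoms beside the axis, C10 bears a hydrogen, C2 bears an aryl ring, C8 bears a hydrogen and C7 belongs to a fused ring. Going through the plane brings C2 past C8 and C10 past C7.

The forecaster noted that each side of the moving bond offered one tight and one looser neighbour. It chose the milder of the two flat forms, in which the heavily laden C2 met the small H8 and H10 met H1. Two contacts remained, as H8 pressed against the neighbouring indolyl at C4 and H10 met H1 in a hydrogen-hydrogen clash. The forecaster reasoned that the ester on C5 kept that neighbouring indolyl steeply turned, letting H8 point at its face rather than its edge. It also thought that the wide exterior angles of the five-membered rings splayed these groups apart, and that the neighbouring ring could bend and rotate further during the turn. Flattening was taken to regain conjugation between two electron-rich rings, though the attractive contact between the indoles was lost. On this reasoning it settled on a moderate barrier, well above that of an unhindered pair of rings and far below a locked system, and it pictured the outset as clearly twisted, with conjugation balanced against crowding.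

The potential was built to copy ωB97M-V/def2-TZVPD.

The calculated path comes next, geometry first. The twist of one ring against the other is about 45° at the outset, 2° at the top and about 40° at the finish. The torsion C2-C11-C12-C7 measures 178° at the top. C11-C12 goes from 1.46 Å through 1.47 Å at the top to 1.46 Å. On the edge where C2 faces C8, the closest contact at the top is C4···H8 at 2.51 Å. Where C10 passes C7, the nearest approach is H10···H1 at 1.98 Å. The group joined through C2-C4 turns as well.

The energies follow.

Gas-phase electronic energy is meant, measured from the first minimum.

The path contains a climb of 2.3 kcal/mol to the saddle point.

The path was followed from a single starting conformer.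

The end minus the start comes to 0.1 kcal/mol, and the two count as level.

Two verdicts settle the forecast. The guess for the barrier, 7.0 kcal/mol, turned out 4.7 kcal/mol too high. The guess for the twist at the start, 55°, lay about 10° too wide.

Only this passage was computed, not the one that brings C2 past C7.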